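`COC(=O)[C@@:9]12[N:6]=[N:7][C@@H:11]([N:8]=[N:1]1)[C:2](C)=[C:3]2CO`

C9, one bridgehead of the bicycle, carries the ester group and is bonded to N1, N6 and C3. C3 bears the hydroxymethyl group. The other bridgehead, C11, carries a hydrogen and is bonded to N8, N7 and C2, and C2 bears the methyl group. A double bond joins N1 and N8, another joins N6 and N7, and a carbon-carbon double bond joins C2 and C3. The step as drawn is `COC(=O)[C@@:9]12[N:6]=[N:7][C@@H:11]([N:8]=[N:1]1)[C:2](C)=[C:3]2CO>>COC(=O)[c:9]1[n:6][n:7][cH:11][c:2](C)[c:3]1CO.[N:8]#[N:1]`.

As drawn, from left to right, this step is a retro-Diels-Alder loss of dinitrogen from the bicyclic adduct of an azine and an alkyne.

The bonds that break are C9-N1 and N8-C11. N1 and N8 leave as `N#N`. What remains is `COC(=O)c1nncc(C)c1CO`, which has a six-membered ring carrying the ester, methyl and hydroxymethyl groups.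

The forecaster reasoned that the bridge going from a double to a triple bond and the ring gaining full delocalization should make the step strongly favourable. The forecaster inferred that the transition state would come early on the path. The forecaster assumed that adducts of this kind would lose dinitrogen almost as soon as they formed, and it guessed the barrier accordingly. The forecaster judged C9-N1 to be the weaker of the two breaking bonds, since electron density or radical character developing at C9 would spread into the ester carbonyl. It expected C9-N1 to lengthen first and N8-C11 to follow. The forecaster pictured the two cleavages as coupled in one electronic reorganisation. No intermediate should appear, and the path should run in one continuous stage.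

For what follows, unless something else is named, barriers are counted from the minimum at the reactant end of the path and given in electronic energy, in the gas phase, at B3LYP-D3(BJ)/def2-SVP, and bond orders are Wiberg bond orders in the IAO basis.

Where does the transition state lie? 14% of the stretch of the path in which the bonds change lies before the transition state. On position along the path, the blind forecast that the transition state would be early holds: judged by how far the bond changes have come at the transition state, 22% on average (under 40% early, over 60% late), the transition state is early; the per cent of the stretch says where it lies on the way, which is another measure.

How high is the climb to that point? The calculation gives a barrier of 2.0 kcal/mol at ωB97M-V/def2-TZVP//B3LYP-D3(BJ)/def2-SVP in the gas phase, in electronic energy, above the minimum at the reactant end of the path. The path itself shows a barrier of 1.1 kcal/mol at B3LYP-D3(BJ)/def2-SVP in the gas phase, in electronic energy, above the minimum at the reactant end of the path. The blind forecast of 12.0 kcal/mol for the barrier in electronic energy above the minimum at the reactant end of the path at B3LYP-D3(BJ)/def2-SVP in the gas phase proved 10.9 kcal/mol too high.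

The atoms to watch from here are the two bridgeheads, C9 and C11. 23% of the way along the stretch of the path in which the bonds change, the electronic energy at B3LYP-D3(BJ)/def2-SVP in the gas phase lies 0.3 kcal/mol above the minimum at the reactant end of the path; C9-N1 measures 1.81 Å (bond order 0.56), N8-C11 measures 1.71 Å (0.64).

Do C9-N1 and N8-C11 change together or one after the other? C9-N1 reaches half of its change at 31% of the stretch of the path in which the bonds change, and N8-C11 reaches half of its change at 36% of that stretch. The blind forecast that C9-N1 would change before N8-C11 along the path stays open: the calculation does not settle it. As for the shape of the path, the forecast that the path would run in one stage holds: along the path the bonds change in one stage.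

Returning to C9 and C11, 73% of the way along the stretch of the path in which the bonds change, the electronic energy at B3LYP-D3(BJ)/def2-SVP in the gas phase lies 30.8 kcal/mol below the minimum at the reactant end of the path; C9-N1 measures 2.24 Å (bond order 0.11), N8-C11 measures 2.20 Å (0.13).

From the point at 73% of that stretch the energy has 33.9 kcal/mol yet to fall to the minimum at the product end of the path. The step has a -64.7 kcal/mol reaction energy at B3LYP-D3(BJ)/def2-SVP in the gas phase, in electronic energy, between the minima at the two ends of the path.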